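In `C[C@@H:8]1[CH:2]=[CH:9][O:7]1` a methyl group and one hydrogen sit on C8, the ring carbon bonded to O7, and C8 is the one stereocentre of the molecule. The product side of the reaction is `C/[CH:8]=[CH:2]/[CH:9]=[O:7]`. The step drawn here, read from left to right, is a four-electron ring opening of a 2H-oxete. The reactant is a four-membered ring of O7, C8, C2 and C9, with a double bond between C2 and C9, and each of those two alkene carbons bears one hydrogen. O7 is an ether oxygen, bonded to C8 and to the alkene carbon C9. The product is an open-chain enal, drawn trans, with the methyl group on C8 and the aldehyde at C9. The O7-C8 bond breaks. O7-C9 rises to a double bond, the carbonyl of the aldehyde. C9-C2 drops to a single bond. C2-C8 rises to a double bond, and the stereocentre at C8 is gone in the product. No structure was relaxed in a solvent model: each such model acts on the gas-phase geometries as they are; each barrier stands above the reactant at its lowest located minimum; all barriers rest on electronic energies from B3LYP-D3(BJ)/def2-SVP. In the gas phase this step's barrier is 23.0 kcal/mol; in a conductor-like polarizable continuum model of toluene it is 22.2 kcal/mol, and the shift is -0.8 kcal/mol. Among the steps counted for the class, 318 in all, the barrier shifts by a median of -0.9 kcal/mol, in eight of ten steps by -1.3 kcal/mol to -0.4 kcal/mol; this step is one of the counted; it lies within that span. As for a further step of this class, take 0.9 kcal/mol off the value in the gas phase, and the result estimates that step's barrier in the conductor-like model of toluene; the margin on that is 0.5 kcal/mol, the span's greatest distance from the median; the margin is on the shift alone, not on how true the continuum model is; the margin of this class is larger than half of its median shift (0.5 kcal/mol against 0.9 kcal/mol): in eight of ten counted steps the barrier shifts the same way, by -1.3 kcal/mol at one end and -0.4 kcal/mol at the other. Taking this step as the case, 23.0 kcal/mol less 0.9 kcal/mol is 22.1 kcal/mol, beside 22.2 kcal/mol computed in the conductor-like model of toluene; the gap, 0.1 kcal/mol, lies inside the margin; with nothing taken off the gap would be 0.8 kcal/mol.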